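In `C[N+:3](=[CH2:1])[CH2-:6].N#CC[C:2]#[CH:5]>>C[N:3]1[CH2:1][CH:5]=[C:2](CC#N)[CH2:6]1`, a methyl group sits on N3, and C1 and C6 beside it are both methylene ends carrying hydrogens alone. On the other partner, C2 carries a cyanomethyl group and C5 carries a single hydrogen. The cyano group stands one carbon away from C2, at the end of that side chain. The left-hand molecule is a chain of three atoms, carbon, nitrogen, carbon: N3 bears the positive charge, C1 is double-bonded to it, and C6 is singly bonded to it and bears the negative charge. The right-hand molecule is a small nitrile with a carbon-carbon triple bond between C2 and C5 at its far end. The two ends of the chain add across that triple bond: the new bond C1-C5 forms at the hydrogen-bearing carbon, and the new bond C6-C2 forms at the carbon with the cyanomethyl group. C1-N3 drops to a single bond, and C5-C2 goes from triple to double. The product carries no formal charge and has a new ring of five atoms, one of them nitrogen. We have computed 39 reactions of this reaction's class ourselves and counted them into a card (a summary in numbers, counted over reactions of one class); as drawn, each of them is a 1,3-dipolar cycloaddition of an azomethine ylide to an alkyne; they all pair an azomethine ylide with a terminal alkyne; the card takes, of each reaction, the path that bonds the substituted carbon of the alkyne to an unsubstituted carbon end of the dipole; each holds 7 to 11 non-hydrogen atoms in all. At ωB97M-V/def2-TZVP//B3LYP-D3(BJ)/def2-SVP in the gas phase, all energies are electronic; a barrier counts from the separated molecules. The card's barriers have a median of -0.1 kcal/mol; eight of ten lie between -2.4 kcal/mol and 1.9 kcal/mol. With each member left out in turn, the median of the others misses its barrier by 1.7 kcal/mol on the mean and comes within two kcal/mol for 69% of them. The other members' median gives this reaction -0.1 kcal/mol. This reaction's barrier from the calculation itself is -3.7 kcal/mol. The minus sign means that the saddle point lies below the separated molecules, which first bind to a complex. Held against the range that eight in ten of the card's barriers fill, this barrier lies under its lower end. The estimate came out 3.6 kcal/mol too high, a miss larger than the card's mean error of 1.7 kcal/mol. Of the two forming bonds the card counts, in each reaction, the shorter and the longer; at the saddle point, the card has the shorter forming bond (C6-C2 here) between 2.39 Å and 2.53 Å in eight of ten reactions and estimates 2.51 Å; calculated: 2.54 Å; the card has the longer forming bond (C1-C5 here) between 2.51 Å and 2.66 Å in eight of ten reactions and estimates 2.55 Å; calculated: 2.57 Å.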